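Groups on and around the reacting atoms, straight off the drawing: `COC(=O)C[CH2:4][C:8](=O)[CH:6]=[N+:9]=[N-:7]>>COC(=O)C[CH2:4][CH:6]=[C:8]=O.[N:9]#[N:7]`. As drawn, from left to right, this step is a Wolff rearrangement.

The reactant is an open chain with no ring. C8 is a ketone carbon: it carries the carbonyl oxygen and has two carbon neighbours, C4 and C6. C6 is the diazo carbon, bearing one hydrogen and joined to N9. N9 carries the formal plus charge, and N7, the end of the chain, carries the formal minus charge. C4 is a methylene carbon with two hydrogens. Its other neighbour is a second methylene carbon, and that one is joined to the carbonyl carbon of the methyl ester. The ester group and that second methylene carbon take no part in any bond change, and the carbon-oxygen double bond on C8 is drawn on both sides.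

Now the bonds. Two bonds break and one forms. C6-N9 breaks, and N9 and N7 are then a separate molecule. C4-C8 breaks as well, and C4-C6 forms, with C4 keeping its two hydrogens and its methylene neighbour. C8-C6 rises to a double bond. N9-N7 rises to a triple bond.

One molecule goes in and two come out: the ketene `COC(=O)C[CH2:4][CH:6]=[C:8]=O` and dinitrogen, `N#N`. New in the ketene is the chain order: C6 now stands between C4 and C8, bearing its hydrogen, and C8 is the end carbon, bearing only C6 and the oxygen through two double bonds. Neither product carries a formal charge.

In this class one molecule passes through the saddle point; level, geometries and harmonic frequencies: B3LYP-D3(BJ)/def2-SVP; an ideal gas, 298.15 K, 1 atm; barriers count from the reactant at its lowest located minimum. The Gibbs free energy of activation is the electronic barrier plus the changes in zero-point energy and thermal enthalpy, plus the entropy term, which is minus the temperature times the change in entropy. The barrier goes from 43.5 kcal/mol in electronic energy to 38.7 kcal/mol in free energy: by -4.8 kcal/mol. The entropy term alone comes to -1.9 kcal/mol: a single molecule keeps its translation and nearly all its rotation on the way to the saddle point. Over 104 counted reactions of the class: a median of -4.9 kcal/mol, -5.6 kcal/mol to -3.6 kcal/mol for four in five; here it lies inside that range. A margin of 1.3 kcal/mol around the electronic barrier less 4.9 kcal/mol took in at least four in five of these reactions: keep it for a further reaction. For this reaction the median correction gives 38.6 kcal/mol, the computed barrier 38.7 kcal/mol: a gap of 0.1 kcal/mol, inside the margin. With the geometries unchanged, a better level, ωB97M-V/def2-TZVP, gives this step an electronic barrier of 33.4 kcal/mol.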